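`CC(=O)O/[CH:9]=[CH:8]/[CH:2]=[CH:3]/C.FC[CH:7]=[O:5]`

Question: how high is the barrier of this step at each level of theory on one set of structures, and what shift separates each level from the level at which the geometry was found?

The ring of six reacting atoms at the saddle point runs through C3, C2, C8, C9, O5 and C7, in the step drawn as `CC(=O)O/[CH:9]=[CH:8]/[CH:2]=[CH:3]/C.FC[CH:7]=[O:5]>>CC(=O)O[C@@H:9]1[CH:8]=[CH:2][C@H:3](C)[C@@H:7](CF)[O:5]1`. The transition state is exo. As drawn, from left to right, this step is a hetero-Diels-Alder reaction of a diene with a heterodienophile.

In the diene `C/[CH:3]=[CH:2]/[CH:8]=[CH:9]/OC(C)=O` the chain of four carbons runs C9, C8, C2, C3; C9 carries the oxygen of the acetate group and C3 carries a methyl group. In `[O:5]=[CH:7]CF` the aldehyde carbon C7 is double-bonded to O5 and carries the fluoromethyl group. Two bonds form, C3-C7 and C9-O5. C3-C2 and C8-C9 each drop to a single bond, C2-C8 rises to a double bond, and C7-O5 drops to a single bond.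

The saddle point and the minima on both sides were optimised at B3LYP-D3(BJ)/def2-SVP in gas phase; every other level is a single point on those structures. How high is the barrier on this starting level? What does each single point give for the barrier and the reaction energy, and what is its shift?

Energies are given in electronic energy at B3LYP-D3(BJ)/def2-SVP in the gas phase and a barrier is counted from the separated molecules, unless something else is named. The calculation gives a barrier of 14.3 kcal/mol above the separated molecules, in electronic energy at B3LYP-D3(BJ)/def2-SVP in the gas phase. The step as a whole has a -31.7 kcal/mol reaction energy between the separate, relaxed molecules of the two sides, in electronic energy at B3LYP-D3(BJ)/def2-SVP in the gas phase.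

The first single point changes functional and basis set at once. It gives a barrier of 20.7 kcal/mol above the separated molecules, in electronic energy at M06-2X/def2-TZVP//B3LYP-D3(BJ)/def2-SVP in the gas phase. The same single point has a -32.2 kcal/mol reaction energy between the separate, relaxed molecules of the two sides, in electronic energy at M06-2X/def2-TZVP//B3LYP-D3(BJ)/def2-SVP in the gas phase. From B3LYP-D3(BJ)/def2-SVP to M06-2X/def2-TZVP//B3LYP-D3(BJ)/def2-SVP the barrier, counted from the separated molecules, rises by 6.4 kcal/mol; both barriers are in electronic energy in the gas phase.

The next single point keeps the basis set of the starting level and changes the functional. Here the step has a barrier of 18.2 kcal/mol above the separated molecules, in electronic energy at ωB97X-D/def2-SVP//B3LYP-D3(BJ)/def2-SVP in the gas phase. Its energy balance is a -37.3 kcal/mol reaction energy between the separate, relaxed molecules of the two sides, in electronic energy at ωB97X-D/def2-SVP//B3LYP-D3(BJ)/def2-SVP in the gas phase. From B3LYP-D3(BJ)/def2-SVP to ωB97X-D/def2-SVP//B3LYP-D3(BJ)/def2-SVP the barrier, counted from the separated molecules, rises by 3.9 kcal/mol; both barriers are in electronic energy in the gas phase.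

The remaining single point keeps that functional and changes the basis set. It gives a barrier of 23.1 kcal/mol above the separated molecules, in electronic energy at ωB97X-D/def2-TZVP//B3LYP-D3(BJ)/def2-SVP in the gas phase. For the step as a whole it has a -29.8 kcal/mol reaction energy between the separate, relaxed molecules of the two sides, in electronic energy at ωB97X-D/def2-TZVP//B3LYP-D3(BJ)/def2-SVP in the gas phase. From B3LYP-D3(BJ)/def2-SVP to ωB97X-D/def2-TZVP//B3LYP-D3(BJ)/def2-SVP the barrier, counted from the separated molecules, rises by 8.8 kcal/mol; both barriers are in electronic energy in the gas phase.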